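Look for the bonds to make and break in `Clc1co[c:3]([N:4]=[N+:9]=[N-:6])[n:7]1>>Clc1co[c:3]2[n:4][n:9][n:6][n:7]12`: N7-N6 is the one new bond, and none is drawn as gone outright. As drawn, from left to right, this step is an azide-tetrazole ring closure. The reactant is a chlorinated oxazole, a five-membered ring holding one oxygen and one nitrogen, N7, with an azide chain of N4, N9 and N6 attached at C3 through N4. The product is a fused bicycle: N7 bonds to N6, the end nitrogen of that chain, and a new five-membered tetrazole ring of C3, N4, N9, N6 and N7 closes, sharing the C3-N7 edge with the oxazole. In the drawn bonding, C3-N7 and N4-N9 drop to single bonds and C3-N4 rises to a double bond. The azide is drawn with a formal plus charge on N9 and a formal minus charge on N6; the product is drawn with no formal charges. Beside the reacting atoms, a chlorine stands on the ring carbon bonded to N7, and the ring oxygen is bonded to C3. Geometries, harmonic frequencies and energies are all computed at B3LYP-D3(BJ)/def2-SVP in the gas phase; the two reaction energies told here are taken between the reactant and the product, each at its lowest located minimum, as the product side's energy less the reactant side's; throughout this class one molecule becomes another; 298.15 K, every species an ideal gas at 1 atm. In electronic energy the reaction energy is 19.4 kcal/mol, in free energy 21.1 kcal/mol: this step's correction comes to +1.7 kcal/mol. The entropy term alone comes to +1.6 kcal/mol: as many molecules leave as entered, and what changes is mostly vibration; the remaining +0.1 kcal/mol of the correction comes from zero-point energy and thermal enthalpy. Over 14,077 computed steps of every class in which one molecule becomes another (up to 26 non-hydrogen atoms), 0.0 kcal/mol is the median correction, and from -1.7 kcal/mol to +2.8 kcal/mol lie four in five; for any such step of a class not counted here the electronic reaction energy stands as the estimate; margin 2.8 kcal/mol. Set apart as this class, 401 counted steps show a median correction of +2.2 kcal/mol, with +1.9 kcal/mol to +2.7 kcal/mol for four in five; this step lies under that range. On a further step of the class the estimate of the reaction energy in free energy is its electronic reaction energy plus 2.2 kcal/mol, give or take 0.5 kcal/mol, as far as that range reaches from the median; neither margin says how accurate a reaction energy is at this level: each measures the spread of the correction. Here the rule by the count of molecules leaves 19.4 kcal/mol as it stands, and the calculation gives 21.1 kcal/mol: a gap of 1.7 kcal/mol, inside that rule's margin of 2.8 kcal/mol. The class's rule on this step: 19.4 kcal/mol plus 2.2 kcal/mol gives 21.6 kcal/mol, 0.5 kcal/mol from the computed 21.1 kcal/mol, inside the class's margin of 0.5 kcal/mol; on this step the class's rule is the closer of the two; a step beyond the end of the class's range that lies nearer the median can still lie inside the class's margin, which is that range's longer side.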